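`N#Cc1cccc([C:7]#[N+:2][O-:8])c1.C[C:9]1=[CH:6]C1`

On seeing the structures, the forecaster thought of a ring closure in which both ends of a three-atom unit would add across a double bond in a single event. The drawn molecules show what has to happen. The carbon C7 carries the aryl ring and is joined to N2, which is joined to O8. The three-membered ring holds the double bond between C6 and C9, and C9 bears the methyl group. C7-C6 forms and O8-C9 forms, so a new ring is fused onto the small one.

How high should the climb be? The forecaster reasoned that the carbons of the small ring would bend out of shape at small cost, so that the usual penalty for deforming the reactants should be reduced. It reasoned further that the cyano group on the aryl ring would pull the frontier orbitals of its molecule down and should trim the barrier somewhat more. A low barrier was therefore expected.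

Where should the saddle point lie, and how long should the new bonds be there? The forecaster expected a transition state close to the reactants. It thought that C7 would be the more reactive terminus and that C6 would be the more open carbon of the double bond. The carbon-carbon contact was therefore expected to be the shorter one, while the carbon-oxygen contact to the methyl-bearing carbon should stay longer.

Now the calculation, beginning with names: partner A is `N#Cc1cccc([C:7]#[N+:2][O-:8])c1`, which bears N2, C7 and O8, and partner B is `C[C:9]1=[CH:6]C1`, which bears C6 and C9. The reacting atoms form a ring of five atoms at the saddle point, and the path runs in one stage.

What is the carbon-carbon distance there? The optimised saddle point has C7-C6 at 2.29 Å at the transition state, against C7-C6 at 1.48 Å at the product end of the path. On this distance, the blind forecast of 2.20 Å for C7-C6 at the transition state was 0.09 Å too short, which counts as a hit.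

And the carbon-oxygen distance? The same structure shows O8-C9 at 2.49 Å, and the finished ring has O8-C9 at 1.42 Å at the product end of the path. The blind forecast of 2.45 Å for O8-C9 at the transition state was 0.04 Å too short, which counts as a hit.

How far have the bonds changed by then? A convention comes in here: by bond order is meant the Wiberg bond order in the IAO basis, by charge the IAO charge, at B3LYP-D3(BJ)/def2-SVP. For the carbon-carbon bond, C7-C6 has covered 22% of the way to its product bond order at the transition state, and for the carbon-oxygen bond, O8-C9 has covered 16% of the way to its product bond order. Over both, the two forming bonds have made 19% of their change in bond order on average. The bond inside the small ring still carries a C6-C9 bond order of 1.66. As to the place of the saddle point on the path, the blind forecast that the transition state would be early holds: the transition state is early.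

What do the two molecules pay to reach this shape? The energies need their convention: the level is ωB97M-V/def2-TZVP//B3LYP-D3(BJ)/def2-SVP in the gas phase and the energies are given in electronic energy, unless something else is named; a barrier is counted from the separated molecules. Split into its parts, the 12.9 kcal/mol of electronic energy to distort partner A, the 4.4 kcal/mol of electronic energy to distort partner B and the electronic interaction energy of -12.1 kcal/mol between them add up to the barrier of 5.2 kcal/mol in electronic energy above the separated molecules at B3LYP-D3(BJ)/def2-SVP in the gas phase.

How do the frontier orbitals stand to one another? In the computed orbital energies, the gap from the HOMO of partner B to the LUMO of partner A at B3LYP-D3(BJ)/def2-SVP, 4.2 eV, is smaller than the gap from the HOMO of partner A to the LUMO of partner B at B3LYP-D3(BJ)/def2-SVP, 7.5 eV. The flow of charge goes with it in direction: partner A has taken up 0.03 e of charge at the transition state.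

What does the closure of the ring give back? The calculation finds a reaction energy of -77.2 kcal/mol in electronic energy between the separate, relaxed molecules of the two sides at ωB97M-V/def2-TZVP//B3LYP-D3(BJ)/def2-SVP in the gas phase.

How high, finally, is the barrier? The reference treatment arrives at a barrier in electronic energy above the separated molecules at ωB97M-V/def2-TZVP//B3LYP-D3(BJ)/def2-SVP in the gas phase that comes to 9.2 kcal/mol. Regarding this height, the blind forecast of 6.5 kcal/mol for the barrier in electronic energy above the separated molecules at ωB97M-V/def2-TZVP//B3LYP-D3(BJ)/def2-SVP in the gas phase was 2.7 kcal/mol too low.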